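`COC(OC)[C:1]#[N+:5][N-:2][C:7](C)=[O:8]`

Which bonds have to be made and broken among C1, N5, N2, C7 and O8 in `COC(OC)[C:1]#[N+:5][N-:2][C:7](C)=[O:8]>>COC(OC)[c:1]1[n:5][n:2][c:7](C)[o:8]1`? As drawn, from left to right, this step is a ring closure of an N-acyl nitrile imine to a 1,3,4-oxadiazole.

One bond has to be made, C1-O8, and the three other changes are changes of bond order on bonds that stay in place: C1-N5, N2-C7 and C7-O8. The reactant is a single open-chain molecule, and its reacting atoms run in the order C1, N5, N2, C7, O8. C1 is the carbon end of this chain. It is triply bonded to N5 and carries one further substituent, the dimethoxymethyl group: a carbon with one hydrogen and two methoxy groups. N5 bears a formal positive charge and is bonded to C1 and N2. N2 bears a formal negative charge, has N5 and C7 as its two neighbours, and carries no hydrogen. C7 is the carbonyl carbon of the acetyl group: it holds a methyl group, is singly bonded to N2 and is doubly bonded to O8. O8 is the other end of the chain, with C7 as its one neighbour.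

C1 and O8 are the two ends of a five-atom chain, so a bond between them closes a ring. C1-O8 forms. C7-O8 drops to a single bond. N2-C7 rises to a double bond. C1-N5 drops to a double bond. Every atom of the reactant stays in the molecule, and the product is its isomer. What is new in the product is a five-membered ring in which O8 joins C1 and C7, with the dimethoxymethyl group on C1, the methyl group on C7, and N5 and N2 free of formal charge.

Counted from the reactant at its lowest located minimum; in this class one molecule passes through the saddle point; all at B3LYP-D3(BJ)/def2-SVP in the gas phase, the geometries and harmonic frequencies too. Zero-point energy is what a molecule's vibrations keep at absolute zero; a barrier takes in its change from starting point to saddle point. 7.1 kcal/mol in electronic energy, 6.7 kcal/mol with zero-point energy: a correction of -0.4 kcal/mol. Four in five of 97 counted reactions of the class show a correction from -0.5 kcal/mol to -0.3 kcal/mol, median -0.4 kcal/mol. A margin of 0.1 kcal/mol around the electronic barrier less 0.4 kcal/mol took in at least four in five of these reactions: keep it for a further reaction. Here: 6.7 kcal/mol with the median correction, 6.7 kcal/mol by the calculation: 0.0 kcal/mol apart, inside the margin.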